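`[Rh+2:1]<-1<-2<-3<-4(<-[n:5]5c(-c6[cH:7]cc(C)s6)c(-c6cc(C)no6)cnc5[NH:6]Cc5cccnc5)(<-[c]5([c]4([c]3([c-]1([c]25C)C)C)C)C)[O:3]C(C)=[O:4]`

The organic partner is a pyrimidine carrying a methylthiophene, a methylisoxazole and a pyridylmethylamino group, and it sits on rhodium through ring nitrogen N5. The step reads `[Rh+2:1]<-1<-2<-3<-4(<-[n:5]5c(-c6[cH:7]cc(C)s6)c(-c6cc(C)no6)cnc5[NH:6]Cc5cccnc5)(<-[c]5([c]4([c]3([c-]1([c]25C)C)C)C)C)[O:3]C(C)=[O:4]>>[Rh+2:1]1<-2<-3<-4<-5(<-[n:5]6c([NH:6]Cc7cnccc7)ncc(-c7cc(C)no7)c6-c6[c:7]1cc(s6)C)(<-[c]1([c-]2([c]5([c]3([c]41C)C)C)C)C)<-[O:3]=C(C)[OH:4]`. Energies and coordinates were obtained with OrbMol v2, which is a neural network potential. Arrows in the drawing mark ligand atoms that lend electrons to the metal, and arrows from neighbouring carbons stand for one side-on hold. In the starting complex Rh1 carries pentamethylcyclopentadienyl and acetate. Nitrogen N5 completes the set on the metal, the pyridine ring stays away from it, and the thiophene on the neighbouring pyrimidine carbon offers C7 with its hydrogen H7. The acetate holds rhodium through O3 and leaves O4 free to meet that hydrogen. What happens here is a carbon-hydrogen cleavage at rhodium in which a bound carboxylate takes the hydrogen. By the drawing, Rh1-C7 and H7-O4 form, and C7-H7 breaks. The new link from rhodium to C7 builds a ring of rhodium, N5, two carbons and C7, and the cyclopentadienyl ring stays on the metal throughout.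

How near does C7 lie to the metal at the outset? At the start C7 touches Rh1, though no bond is drawn. At the transition state Rh1-C7 reads 2.20 Å; it is 2.57 Å before the step and 2.03 Å after the step. How far has H7 travelled at the saddle point, and along what line? Before the step C7-H7 is 1.09 Å, at the transition state 1.34 Å. H7-O4 is 1.31 Å at the transition state and 0.98 Å after the step. The angle C7-H7-O4 measures 167° at the saddle point. What becomes of the link from rhodium to O3? Rh1-O3 runs from 2.08 Å through 2.12 Å at the saddle point to 2.18 Å. Which angles does the metal hold around C7? At the saddle point the angle O3-Rh1-C7 comes to 101°; at the transition state the angle N5-Rh1-C7 is 77°, after the step 78°. Does the amino hydrogen H6 stay beside O3 along the path? The distance H6···O3 is 2.0 Å before the step, 2.1 Å at the transition state and 2.6 Å after the step.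

The whole carries one positive charge overall, with no counterion. OrbMol v2 imitates ωB97M-V/def2-TZVPD; a small network taught at that level on similar steps corrected its electronic energies. The electronic energies include no zero-point energy, and a hydrogen moves in this step. Barriers count from the starting form, in gas-phase electronic energy. The path crosses a barrier of 9.7 kcal/mol. The barrier rests on a single initial conformer. Counted from the start, the final form is 4.9 kcal/mol lower, which leaves a return barrier of 14.6 kcal/mol. Opening the carboxylate chelate comes before this step and is not in the barrier. This is a single step of the cycle, from a complex treated as formed.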